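`C[N:9]1[CH:5]=[C:2](C(=O)C(F)(F)F)[C:1](=[O:10])[C:8]1=[O:7]`

N9-C8 and C8-C1 are the two bonds that have to break in `C[N:9]1[CH:5]=[C:2](C(=O)C(F)(F)F)[C:1](=[O:10])[C:8]1=[O:7]>>C/[N:9]=[CH:5]/[C:2](C(=O)C(F)(F)F)=[C:1]=[O:10].[C-:8]#[O+:7]`. No bond has to form. As drawn, from left to right, this step is a loss of carbon monoxide from a pyrrole-2,3-dione to an imidoylketene.

Read the drawing with me. The reactant is a five-membered ring. Going round it, you meet N9, C5, C2, C1 and C8, with a methyl group on N9 and a trifluoroacetyl group on C2. What happens to C8? It leaves with O7 as carbon monoxide, in which C8-O7 rises to a triple bond. What remains? An open chain, in which N9-C5 rises to a double bond, C1-C2 rises to a double bond, and C2-C5 drops to a single bond.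

You can't read a barrier off a drawing, so you need a calculation. Where does its geometry come from? The saddle point and the minima on both sides were optimised at B3LYP-D3(BJ)/def2-SVP, in the gas phase, and every other level here is a single point on those geometries. What does going to each of those levels do to the barrier? And how high is the barrier at each of them? One convention before any number: energies are given in electronic energy at B3LYP-D3(BJ)/def2-SVP in the gas phase and a barrier is counted from the reactant at its lowest located minimum, unless something else is named.

Take the shifts first, one functional after another, one basis set after another. For the first of the other levels, with B3LYP-D3(BJ)/def2-SVP as the reference, B3LYP/6-31G(d)//B3LYP-D3(BJ)/def2-SVP gives a barrier, counted from the reactant at its lowest located minimum, that is 2.6 kcal/mol lower, in electronic energy in the gas phase. Change the basis set alone and with B3LYP-D3(BJ)/def2-SVP as the reference, B3LYP-D3(BJ)/def2-TZVP//B3LYP-D3(BJ)/def2-SVP gives a barrier, counted from the reactant at its lowest located minimum, that is 5.3 kcal/mol lower, in electronic energy in the gas phase. Now a different functional: with B3LYP-D3(BJ)/def2-SVP as the reference, M06-2X/6-31G(d)//B3LYP-D3(BJ)/def2-SVP moves the barrier, counted from the reactant at its lowest located minimum, by no more than 0.7 kcal/mol, in electronic energy in the gas phase: the two values count as about the same. One more functional, with its own basis set: with B3LYP-D3(BJ)/def2-SVP as the reference, ωB97X-D/6-311+G(d,p)//B3LYP-D3(BJ)/def2-SVP gives a barrier, counted from the reactant at its lowest located minimum, that is 1.4 kcal/mol higher, in electronic energy in the gas phase.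

How high is the barrier itself, level by level? Taking the levels in the same order, with the geometry's own at the head, on the geometries optimised at B3LYP-D3(BJ)/def2-SVP, the saddle point's and those of the minima on both sides, the barrier in electronic energy above the reactant at its lowest located minimum in the gas phase comes to 39.9 kcal/mol at B3LYP-D3(BJ)/def2-SVP, 37.3 kcal/mol at B3LYP/6-31G(d), 34.6 kcal/mol at B3LYP-D3(BJ)/def2-TZVP, 39.2 kcal/mol at M06-2X/6-31G(d), 41.3 kcal/mol at ωB97X-D/6-311+G(d,p) and 40.9 kcal/mol at ωB97X-D/def2-TZVP.

How do the two sides of the step lie relative to each other? The calculation arrives at a 35.4 kcal/mol reaction energy between the separate, relaxed molecules of the two sides, in electronic energy at B3LYP-D3(BJ)/def2-SVP in the gas phase and a 29.1 kcal/mol reaction energy between the separate, relaxed molecules of the two sides, in electronic energy at B3LYP/6-31G(d)//B3LYP-D3(BJ)/def2-SVP in the gas phase. Next in the order stand a 26.2 kcal/mol reaction energy between the separate, relaxed molecules of the two sides, in electronic energy at B3LYP-D3(BJ)/def2-TZVP//B3LYP-D3(BJ)/def2-SVP in the gas phase and a 30.8 kcal/mol reaction energy between the separate, relaxed molecules of the two sides, in electronic energy at M06-2X/6-31G(d)//B3LYP-D3(BJ)/def2-SVP in the gas phase. Last come a 29.9 kcal/mol reaction energy between the separate, relaxed molecules of the two sides, in electronic energy at ωB97X-D/6-311+G(d,p)//B3LYP-D3(BJ)/def2-SVP in the gas phase and a 28.8 kcal/mol reaction energy between the separate, relaxed molecules of the two sides, in electronic energy at ωB97X-D/def2-TZVP//B3LYP-D3(BJ)/def2-SVP in the gas phase.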